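Note to self, the step in question: `CC(C)O[C@@H:9]1[CH2:3][CH2:6][C:8]1=O>>CC(C)O[CH:9]=[C:8]=O.[CH2:3]=[CH2:6]`.

Start with what sits on the reacting atoms. C9 carries the isopropoxy group through its ether oxygen, plus one hydrogen, and it is drawn with a defined configuration. Right next to it stands C8, the carbonyl carbon, which has its oxygen and no hydrogen. C3 and C6 are plain methylene carbons, with two hydrogens each and no other group. C3 is the ring neighbour of C9, and C6 is the ring neighbour of C8. The isopropyl carbon is joined to the ether oxygen and carries two methyl groups; none of these atoms appears in the list of changing bonds. The ring of `CC(C)O[C@@H:9]1[CH2:3][CH2:6][C:8]1=O` has four atoms, all carbon. Going round it: C9, C3, C6, C8, back to C9.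

As drawn, from left to right, this step is a [2+2] cycloreversion of a cyclobutanone to a ketene and an alkene.

Now the bookkeeping, atom by atom. One molecule goes in and two come out. Two ring bonds break, and they share no atom: C9-C3 breaks, and C6-C8 breaks. That cuts the ring into a piece made of C9 and C8 and a piece made of C3 and C6. No bond forms between atoms that were apart in the reactant. C9-C8 rises to a double bond. C8 still has its oxygen, which gives the chain of C9, C8 and oxygen in `CC(C)O[CH:9]=[C:8]=O`, joined by two double bonds in a row. The isopropoxy group stays on C9 and ends up on the ketene, and C9 still has its one hydrogen. C9 has no configuration mark in the drawn ketene. C3-C6 rises to a double bond, and these two methylene carbons leave as `C=C`, with all four of their hydrogens and nothing else. No hydrogen changes its carbon anywhere in the step.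

Counted from the minimum at the reactant end of the path, the energies are electronic, at B3LYP-D3(BJ)/def2-SVP in the gas phase; how far a bond has come is measured by the share made of its change in Wiberg bond order from end to end of the path. 44.5 kcal/mol up to the saddle point, +34.4 kcal/mol from end to end of the path. The saddle point in numbers: C9-C3 2.70 Å (bond order 0.14) and C6-C8 2.02 Å (bond order 0.37). There the two breaking bonds have come 74% of their way on the mean; in its class, 32 steps computed alike, the median is 52% and eight of ten lie between 49% and 56%: this step lies over the upper end of that span. Of these steps the half with a reaction energy of +22.7 kcal/mol or under has its saddle points at a median of 51%, the other half at 52%: in this class the two halves do not part clearly; this step is of the more uphill half. The 87 classes computed alike, cut in three by their median reaction energies: in the most downhill third (-107.9 kcal/mol to -31.5 kcal/mol) the classes' saddle points lie at a median of 27%, in the middle third at 39%, in the third at the uphill end (-9.5 kcal/mol to +39.7 kcal/mol) at 51%; this step's class, at +22.7 kcal/mol, is of the last third; for related steps textbooks know this direction, the more downhill the earlier the saddle point, as the Hammond postulate. Over the steps of this step's class the bond in C9-C3's place is the further along at the saddle point in 97 of every 100, the one in C6-C8's place in 0; in 3 the two are level or no call can be made; in this step C9-C3 is the further along.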